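`C[SiH:5](C)[CH2:6][C:2](c1ccccc1F)=[O:7]>>C[SiH:5](C)[O:7][C:2](c1ccccc1F)=[CH2:6]`

`C[SiH:5](C)[CH2:6][CH:2]=[O:7]>>C[SiH:5](C)[O:7][CH:2]=[CH2:6]`

Each of the two reactions drawn here, read from left to right, is a 1,3-shift of a silyl group from carbon to oxygen.

One group is all that differs between the two structures: the substituent on C2 is a 2-fluorophenyl ring in the 2-fluorophenyl member and a hydrogen atom in the hydrogen member. Each reactant carries a silicon atom, Si5, with two methyl groups and one hydrogen. Si5 is bonded to the methylene carbon C6, and C6 to the carbonyl carbon C2, whose oxygen is O7. The 2-fluorophenyl member starts as a ketone, the hydrogen member as an aldehyde. In both, the Si5-O7 bond forms and the Si5-C6 bond breaks, which carries the silicon from carbon to oxygen. As drawn, C6-C2 rises to a double bond and C2-O7 drops to a single bond. The varied group stands on C2, an atom that keeps its three neighbours and neither gains nor loses a bond; it lies next to C6 and O7, the atoms at which a bond is lost or made. Within the ring, the fluorine stands on the carbon adjacent to the one attached to C2. Each product is a silyl enol ether, with the dimethylsilyl group on O7 and C6 as a methylene end.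

The barriers are given at B3LYP-D3(BJ)/def2-SVP, in the gas phase, all of them; both kinds of energy are computed on one set of geometries, optimised at B3LYP-D3(BJ)/def2-SVP, with the harmonic frequencies from there; two barriers that lie 1.0 kcal/mol or less apart count as too close to call; the zero of both barriers is the reactant at its lowest located minimum; a free energy here means 298.15 K and an ideal gas at 1 atm for every molecule. In electronic energy, the 2-fluorophenyl member has a barrier of 33.1 kcal/mol and the hydrogen member one of 35.0 kcal/mol; the gap is 1.9 kcal/mol, and the lower barrier is the 2-fluorophenyl member's. In free energy the barrier is 32.3 kcal/mol for the 2-fluorophenyl member and 35.3 kcal/mol for the hydrogen member; between the two lies a gap of 3.0 kcal/mol, the 2-fluorophenyl member being the lower. Going from electronic energy to free energy, the barrier of the 2-fluorophenyl member moves by -0.8 kcal/mol, that of the hydrogen member by +0.3 kcal/mol; the hydrogen member's barrier less the 2-fluorophenyl member's makes a gap of +1.9 kcal/mol before the change and of +3.0 kcal/mol after, a move of 1.1 kcal/mol. Taking the counted pairs of the class together, 196 pairs of 185 reactions, 0.4 kcal/mol is the median size of a barrier's move and 0.5 kcal/mol that of a gap's; eight of ten gaps move by 0.9 kcal/mol or less; among the 127 pairs with a called gap in electronic energy the order is the same in free energy for 105, the other way round for none and too close to call for 22; the count takes in this pair too. If a further pair of this class is in question, the estimate of the gap in free energy is the gap in electronic energy, to within 0.9 kcal/mol in eight cases of ten; a barrier's own median move, 0.4 kcal/mol, does not exceed a gap's 0.5 kcal/mol; how true the harmonic treatment is lies outside these numbers. Here the gap moves by 1.1 kcal/mol, which is beyond the allowance of 0.9 kcal/mol; the pair's order holds: the 2-fluorophenyl member has the lower barrier in electronic energy and in free energy.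

How often such an estimate holds was counted on some computed cases of the class; for further cases it may hold less often.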